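The step as drawn: `Clc1ccccc1/[CH:7]=[CH:2]\[CH2:6][O:9][C:5]#[N:4]>>Clc1ccccc1[C@H:7]([N:4]=[C:5]=[O:9])[CH:2]=[CH2:6]`. On the left, C7 carries the chlorophenyl ring, with the chlorine on the ring carbon next to the one that holds C7. C7 is double-bonded to C2, C2 is joined to the methylene carbon C6, and C6 holds O9. O9 in turn carries the cyano group, with C5 triple-bonded to N4. Reading the chain from C7 gives C2, C6, O9, C5 and N4, so the benzylic carbon at one end and the nitrogen at the other are the atoms that must bond. On the right, C7 holds the chlorophenyl ring, N4 and C2, and it has become a stereocentre. C2 is double-bonded to C6, now a terminal methylene end. C5 stands between N4 and O9 with a double bond to each, and O9 is bonded to C5 alone.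

So N4-C7 forms and O9-C6 breaks. C2-C7 drops to a single bond, C6-C2 rises to a double bond, and C5-O9 rises to a double bond as well. N4-C5 is drawn triple on the left and double on the right. At the transition state the reacting atoms form a ring of six atoms. The step drawn here, read from left to right, is a [3,3]-sigmatropic rearrangement of an allylic cyanate or thiocyanate to an isocyanate or isothiocyanate.

What I want from the calculation is the height of the climb and the order in which N4-C7 and O9-C6 change. The setting, unless another is named: electronic energy, B3LYP-D3(BJ)/def2-SVP, the gas phase; a barrier is measured from the minimum at the reactant end of the path. Bond orders are Wiberg bond orders in the IAO basis.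

Take N4 and C7, then O9 and C6: once 3% of the stretch of the path in which the bonds change lies behind, the electronic energy at B3LYP-D3(BJ)/def2-SVP in the gas phase has come to 9.5 kcal/mol above the minimum at the reactant end of the path; N4-C7 measures 2.83 Å (bond order 0.02), O9-C6 measures 1.60 Å (0.74).

Where does the transition state lie? The transition state is reached at 35% of the stretch of the path in which the bonds change. How far have the bond changes come there? Judged by how far the bond changes have come at the transition state, 42% on average (under 40% early, over 60% late), the transition state is central; the per cent of the stretch says where it lies on the way, which is another measure. The climb to the transition state amounts to a 17.8 kcal/mol barrier at B3LYP-D3(BJ)/def2-SVP in the gas phase, in electronic energy, above the minimum at the reactant end of the path. Beside that stands a 23.3 kcal/mol barrier at ωB97M-V/def2-TZVP//B3LYP-D3(BJ)/def2-SVP in the gas phase, in electronic energy, above the minimum at the reactant end of the path.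

Which of the two bonds has come further at the transition state, N4-C7 or O9-C6? O9-C6 is further along than N4-C7 at the transition state. And do they change together or one after the other? Along the path N4-C7 lags behind O9-C6. Along the path the bonds change in one stage.

Now N4 with C7 and O9 with C6 once again: once 49% of the stretch of the path in which the bonds change lies behind, the electronic energy at B3LYP-D3(BJ)/def2-SVP in the gas phase has come to 16.5 kcal/mol above the minimum at the reactant end of the path; N4-C7 measures 2.31 Å (bond order 0.28), O9-C6 measures 2.33 Å (0.16). From the point at 49% of that stretch the energy has 43.4 kcal/mol yet to fall to the minimum at the product end of the path. The calculation gives a reaction energy of -26.9 kcal/mol at B3LYP-D3(BJ)/def2-SVP in the gas phase, in electronic energy, between the minima at the two ends of the path.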